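`FC(F)[C:7]#[N+:5][S-:8].C/[CH:9]=[N:4]/c1ccc(F)cc1`

Note to self: groups at the reacting atoms come first. C7 carries a difluoromethyl group and is triply bonded to N5. S8 stands on N5 at the other end of that chain and has no further partner. C9 carries a methyl group and one hydrogen, and N4 carries a para-fluorophenyl group. The step as drawn: `FC(F)[C:7]#[N+:5][S-:8].C/[CH:9]=[N:4]/c1ccc(F)cc1>>C[C@H:9]1[S:8][N:5]=[C:7](C(F)F)[N:4]1c1ccc(F)cc1`. As drawn, from left to right, this step is a 1,3-dipolar cycloaddition of a nitrile sulfide to an imine.

The left side has two molecules. One is the nitrile sulfide `FC(F)[C:7]#[N+:5][S-:8]`, with a formal plus charge on N5 and a formal minus charge on S8. The other is the imine `C/[CH:9]=[N:4]/c1ccc(F)cc1`, with its double bond between C9 and N4. The right side has one molecule, `C[C@H:9]1[S:8][N:5]=[C:7](C(F)F)[N:4]1c1ccc(F)cc1`, built on a five-membered ring of C9, S8, N5, C7 and N4. Two new bonds make that ring: C7-N4 forms, joining the nitrile carbon to the imine nitrogen, and S8-C9 forms, joining the sulfur to the imine carbon. No bond is lost outright. C7-N5, triple on the left, is drawn double on the right, and N4-C9 drops to a single bond. The product is drawn with no formal charges. N4 now has three single bonds: to C7, to C9 and to the aryl ring. C9 now bears four different groups (hydrogen, methyl, S8 and N4), and the product is drawn with one defined configuration at that carbon.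

Both levels are run on one set of geometries, from B3LYP-D3(BJ)/def2-SVP; electronic energies in the gas phase are used throughout; by reaction energy is meant the difference between the separate, relaxed molecules of the two sides. This step's reaction energy reads -47.7 kcal/mol at B3LYP-D3(BJ)/def2-SVP and -53.6 kcal/mol at ωB97M-V/def2-TZVP; that is a shift of -5.9 kcal/mol. For this class (69 counted steps), the shift has a median of -5.4 kcal/mol, eight of ten from -6.8 kcal/mol to -4.4 kcal/mol; among those counted, this step lies inside that span. For a further step of this class, the class's rule gives that step's reaction energy at ωB97M-V/def2-TZVP as the one at B3LYP-D3(BJ)/def2-SVP less 5.4 kcal/mol, usually to within 1.4 kcal/mol, that span's farthest reach from its median; that margin is on the change of level alone. Applied to this step, the rule turns -47.7 kcal/mol into -53.1 kcal/mol (less 5.4 kcal/mol), where ωB97M-V/def2-TZVP gives -53.6 kcal/mol; the two values lie 0.5 kcal/mol apart, inside the margin.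

How often such an estimate holds was counted on some computed cases of the class; for further cases it may hold less often.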